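What barrier do I take for this step when two calculations give two values, and what do I allow for on a next step of its class?

The groups on the reacting atoms are the place to begin, in the reaction as drawn: `C[N-:5][N+:4]#[C:8]C(F)(F)F.C1C[C:9](=[O:7])CCO1>>C[N:5]1[N:4]=[C:8](C(F)(F)F)[O:7][C:9]12CCOCC2`. The left-hand molecule, `C[N-:5][N+:4]#[C:8]C(F)(F)F`, is an open chain. A methyl group sits on N5, which carries the formal negative charge, and a trifluoromethyl group sits on C8, at the other end of the reacting unit. Between them stands N4, with the formal positive charge and no substituent of its own, bonded to N5 by a single bond and to C8 by a triple bond. The partner, `C1C[C:9](=[O:7])CCO1`, is a six-membered ring with one ring oxygen and one carbonyl group. C9 bears O7 by a double bond and has two methylene neighbours, each bonded to a further methylene, and the ring oxygen joins those two.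

As drawn, from left to right, this step is a 1,3-dipolar cycloaddition of a nitrile imine to a carbonyl group.

Two bonds form, and they tie the two ends of the unit N5, N4, C8 to the carbonyl group. C8-O7 forms between the carbon with the trifluoromethyl group and the carbonyl oxygen. N5-C9 forms between the nitrogen with the methyl group and the carbonyl carbon. C8-N4 drops to a double bond, and O7-C9 drops to a single bond. N5-N4 is drawn single on both sides of the arrow. The product, `C[N:5]1[N:4]=[C:8](C(F)(F)F)[O:7][C:9]12CCOCC2`, carries no formal charge. Its new five-membered ring, made of N5, N4, C8, O7 and C9, shares C9 with the six-membered ring of the ketone, and that makes C9 a spiro centre.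

Barriers from the separated molecules, in electronic energy, in the gas phase, on geometries optimised at B3LYP-D3(BJ)/def2-SVP. +4.3 kcal/mol: by so much this step's barrier moves from B3LYP-D3(BJ)/def2-SVP, 5.1 kcal/mol, to ωB97M-V/def2-TZVP, 9.4 kcal/mol. The 39 steps of its class computed alike show +2.4 kcal/mol in the median for that change, eight of ten between +1.5 kcal/mol and +4.5 kcal/mol: this step lies inside that span. For a next step of this class computed alike: add the class's median to the barrier at B3LYP-D3(BJ)/def2-SVP and allow for 2.1 kcal/mol: in eight of ten or more of these steps the sum lay that near the barrier at ωB97M-V/def2-TZVP. For this step the sum is 7.5 kcal/mol and the barrier at ωB97M-V/def2-TZVP 9.4 kcal/mol: 1.9 kcal/mol apart, within the allowance; without the median added the miss is 4.3 kcal/mol; this step is itself among the 39 steps counted.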